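Can you take me through what happens, bond by bond, when this azide meets this alkyne?

Gladly. We begin at the reactant end, with the two molecules exactly as they are drawn, and we read the structures slowly. Here is the step: `C[N:4]=[N+:2]=[N-:9].COC(OC)[C:7]#[CH:6]>>COC(OC)[c:7]1[n:4](C)[n:2][n:9][cH:6]1`. The step drawn here, read from left to right, is a 1,3-dipolar cycloaddition of an azide to an alkyne.

On the left, the azide is a chain of three nitrogens. N4 carries the methyl group and has a double bond to N2, N2 bears a formal positive charge, and N9 at the end of the chain bears a formal negative charge. In the alkyne, C7 and C6 share the triple bond. C7 carries the carbon with the two methoxy groups, and C6 carries a hydrogen.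

Now read the right-hand side. The drawn product has a ring of five atoms. Going round it, N4 is bonded to N2, N2 to N9, N9 to C6, C6 to C7, and C7 back to N4. Comparing the two sides, two new bonds must form: N4-C7 joins the nitrogen with the methyl group to the carbon with the side group, and N9-C6 joins the nitrogen at the end of the chain to the carbon with the hydrogen. The methyl group stays on N4, and the side group stays on C7.

Those are the two bonds to keep in view. To follow them along the path, we fix two conventions. Unless something else is named, barriers are counted from the complex of the two partners and given in electronic energy, in the gas phase, at B3LYP-D3(BJ)/def2-SVP. Also, by bond order is meant the Wiberg bond order in the IAO basis, by charge the IAO charge.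

Watch N4-C7 and N9-C6 as we go. Where does the transition state lie? The transition state lies at 31% of the stretch of the path in which the bonds change. Look at N4-C7 and N9-C6: the point at 31% of the stretch of the path in which the bonds change has an electronic energy at B3LYP-D3(BJ)/def2-SVP in the gas phase of 17.1 kcal/mol above the complex of the two partners, with 2.21 Å for N4-C7 (bond order 0.26), 2.16 Å for N9-C6 (0.31). How high is the climb? The climb comes out as a barrier of 17.1 kcal/mol above the complex of the two partners, in electronic energy at B3LYP-D3(BJ)/def2-SVP in the gas phase, beside a barrier of 21.3 kcal/mol above the complex of the two partners, in electronic energy at ωB97M-V/def2-TZVP//B3LYP-D3(BJ)/def2-SVP in the gas phase. How far have the two new bonds come at that transition state? Early or late is judged here by the bond orders: on average the two forming bonds have come 22% of their way at the transition state (early under 40%, late over 60%), which makes it early; the place on the way, in per cent of the stretch, is a second measure. Along the path the bonds change in one stage.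

Then look again at N4-C7 and N9-C6: the point at 99% of the stretch of the path in which the bonds change has an electronic energy at B3LYP-D3(BJ)/def2-SVP in the gas phase of 55.7 kcal/mol below the complex of the two partners, with 1.47 Å for N4-C7 (bond order 1.17), 1.39 Å for N9-C6 (1.30). The path goes on beyond the point at 99% of that stretch: the energy there is still 17.3 kcal/mol above the minimum at the product end of the path. The calculation gives a -73.0 kcal/mol reaction energy between the minima at the two ends of the path, in electronic energy at B3LYP-D3(BJ)/def2-SVP in the gas phase.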